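`CC(=O)[N-:6]/[N+:9](C)=[N:7]/C.c1cc([C:4]#[CH:8])co1`

Which bonds have to be made and broken between N6, N9, N7, C4 and C8 in this reaction: `CC(=O)[N-:6]/[N+:9](C)=[N:7]/C.c1cc([C:4]#[CH:8])co1>>CC(=O)[N:6]1[N:9](C)[N:7](C)[C:4](c2ccoc2)=[CH:8]1`?

N7-C4 forms and N6-C8 forms: two new bonds join the two molecules. N7-N9 drops to a single bond, and C4-C8 drops to a double bond. N9-N6 is drawn single on both sides. No bond breaks outright in the drawing.

As drawn, from left to right, this step is a 1,3-dipolar cycloaddition of an azimine to an alkyne.

What does the azimine bring to the reacting atoms? It is an open chain of three nitrogens, N6, N9 and N7 in that sequence. N6 is an end of the chain; it carries the formal negative charge and an acetyl group. N9 is the central nitrogen; it carries the formal positive charge and a methyl group. N7 is the other end, joined to N9 by the double bond, and it carries a methyl group of its own.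

What does the alkyne bring? C4 and C8 are joined by the triple bond. C8 is the terminal carbon and bears a hydrogen. C4 bears a furan ring, attached through a ring carbon that has no bond to the ring oxygen.

Which end of the chain goes to which end of the alkyne? The methyl-bearing N7 bonds to C4, the carbon with the furan ring. The acetyl-bearing N6 bonds to C8, the carbon with the hydrogen.

What stands at the end of the step? N7-C4 and N6-C8 close a ring that runs N6, N9, N7, C4, C8 and back to N6. The product is drawn with no formal charges. The acetyl group stays on N6, the methyl groups stay on N9 and N7, the furan ring stays on C4 and the hydrogen stays on C8. The double bond of the new ring lies between C4 and C8.

What shape do the reacting atoms take on the way? At the saddle point they form a ring of five atoms.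

A bond's progress is the share made of its change in Wiberg bond order from end to end of the path; the energies, electronic, in the gas phase, at B3LYP-D3(BJ)/def2-SVP, count from the complex of the two partners. The barrier comes to 18.7 kcal/mol, the reaction energy to -53.5 kcal/mol. The saddle point has N7-C4 at 2.24 Å (bond order 0.29) and N6-C8 at 2.08 Å (bond order 0.36).

The 158 steps of its class, computed alike, have a median of 30% for how far the two forming bonds have come at the saddle point, and eight of ten lie between 28% and 32%; here it is 31% on the mean: this step lies at the upper edge of that span, within a point of its end. Up to a reaction energy of -51.5 kcal/mol, their median, these steps make up the more downhill half, with saddle points at a median of 29%; the other half at 30%: within a point of each other: in this class the two halves do not part; this step is of the more downhill half. From class to class: of the 87 classes computed alike, the third whose median reaction energies are the most downhill (-107.9 kcal/mol to -31.5 kcal/mol) has its classes' saddle points at a median of 27%, the middle third 39%, the third at the uphill end (-9.5 kcal/mol to +39.7 kcal/mol) 51%; this step's class, at -51.5 kcal/mol, is of the first third; for related steps textbooks know this direction, the more downhill the earlier the saddle point, as the Hammond postulate. In this step's class the bonds have come within 2 points of the class's median in eight of ten or more of the steps: so much to allow for on a next step of the class.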